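`CO/[C:6](=[N:9]\C)[N-:8][N+:5]#[C:7]c1cc(F)cc(F)c1`

What has to be made and broken among C6, C7, N5, N8 and N9? Here is the step as drawn: `CO/[C:6](=[N:9]\C)[N-:8][N+:5]#[C:7]c1cc(F)cc(F)c1>>CO[c:6]1[n:9](C)[c:7](-c2cc(F)cc(F)c2)[n:5][n:8]1`. The step drawn here, read from left to right, is a ring closure of an N-imidoyl nitrile imine to a 4H-1,2,4-triazole.

Take the left side first. What do you have there? An open chain of five atoms runs from C7 through N5, N8 and C6 to N9. C7 is triply bonded to N5. N5 carries a formal positive charge and N8 a formal negative charge, and the molecule as a whole is neutral. What sits at the ends of the chain? C7 bears a phenyl ring with two fluorine atoms, each meta to C7, and N9 bears a methyl group. C6 is double-bonded to N9 and carries a methoxy group.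

Now the right side. What is it? A five-membered ring of two carbons and three nitrogens, with no formal charges on any atom. Which bond is new? C7-N9 forms and closes the ring, and no bond breaks. What becomes of the others, if you write the ring with localised double bonds? N8-C6 rises to a double bond, C6-N9 drops to a single bond, and C7-N5 drops to a double bond. N9 ends up bonded to three carbons: C6, C7 and the methyl carbon. N5 and N8 stand side by side in the ring and carry no substituent.

By reaction energy is meant the difference between the reactant and the product, each at its lowest located minimum; all energies are electronic energies in the gas phase; one set of geometries, optimised at B3LYP-D3(BJ)/def2-SVP, serves both levels. This step's reaction energy reads -49.3 kcal/mol at B3LYP/def2-SVP and -52.0 kcal/mol at B3LYP-D3(BJ)/def2-SVP; that is a shift of -2.7 kcal/mol. Within the class, over 65 counted steps, the median shift is -2.8 kcal/mol and eight of ten fall between -3.2 kcal/mol and -1.8 kcal/mol; this step is among those counted and lies inside that span. For a further step in this class, the reaction energy at B3LYP-D3(BJ)/def2-SVP is estimated as the one at B3LYP/def2-SVP less 2.8 kcal/mol, allowing 1.0 kcal/mol (how far that span reaches from its median); such a margin covers the move from one level to the other and says nothing of the error left at the second. Worked on this step, -49.3 kcal/mol less 2.8 kcal/mol makes -52.1 kcal/mol; the calculation at B3LYP-D3(BJ)/def2-SVP has -52.0 kcal/mol; the difference, 0.1 kcal/mol, is inside the margin; if the 2.8 kcal/mol is left out, the gap comes to 2.7 kcal/mol. This step's reaction energy is better taken from ωB97M-V/def2-TZVP, which on the same geometries gives -59.8 kcal/mol.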